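Let us put on the board what the forecaster could see, and what it could not. It had the drawn structures, the list of bonds that change, the method and the medium. It had no length, no energy and no bond order from the calculation. The reactant is `C[n:1]1[n:5][cH:6][o:7][c:8]1=O`, a ring of five atoms, with a methyl group on N1 and a carbonyl oxygen on C8. With labels it is `C[n:1]1[n:5][cH:6][o:7][c:8]1=O`. Going round the ring we meet N1, N5, C6, O7 and C8. The products are `[CH:6]#[N+:5][N-:1]C` and `O=[C:8]=[O:7]`. Two ring bonds have to go: N1-C8 breaks, and C6-O7 breaks. N1, N5 and C6 stay joined in one fragment, while C8 leaves with both of its oxygen atoms.

Now the reasoning from the structures alone. The forecaster reasoned that N1-C8 is strengthened by delocalization of the nitrogen lone pair into the carbonyl group on C8. It thought that C6-O7 is a plain ether-like bond, and it reasoned that stretching this bond lets C6 build its triple bond to N5. The forecaster therefore expected C6-O7 to be the more stretched of the two at the saddle point, and it expected N1-C8 to be extended by a smaller amount. On the energy side, the forecaster argued that two sigma bonds and the delocalization of the ring are traded for a very stable triatomic and a high-energy dipole. It judged that the product side should lie above the reactant, so the transition state should look like the products. The barrier was expected to be that of a thermal extrusion needing strong heating.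

We turn to the calculation, geometry before anything else. We begin at the intact ring, where the calculation gives N1-C8 at 1.37 Å at the reactant end of the path and C6-O7 at 1.35 Å. At the saddle point it gives lengths of 1.72 Å for N1-C8 and 2.36 Å for C6-O7 at the transition state, and the mode that carries the molecule across has a single imaginary frequency of 373i cm-1. Within that mode, of the stretching of the two breaking bonds in the imaginary mode, C6-O7 makes up 66%. As for the shape of the route, the path runs in one stage.

How far has each bond gone? A word on terms: by bond order is meant the Wiberg bond order in the IAO basis, by charge the IAO charge, at B3LYP-D3(BJ)/def2-SVP. The calculation finds that N1-C8 stands at 53% of its change in bond order at the transition state, and that C6-O7 stands at 84% of its change in bond order. Put side by side, the bond order of C6-O7 at the transition state, 0.18, is smaller than that of N1-C8, 0.55. The bonds that stay in the fragments are worth a look too: the calculation gives an O7-C8 bond order of 1.61 at the transition state and an N5-C6 bond order of 2.20. The measure of how evenly the bonds change comes out as a synchronicity of 0.78 at the transition state.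

Now we need energies, and a convention for them: the level is ωB97M-V/def2-TZVP//B3LYP-D3(BJ)/def2-SVP in the gas phase and the energies are given in electronic energy, unless something else is named; a barrier is counted from the minimum at the reactant end of the path. For the height of the saddle point, the same saddle point gives a barrier in electronic energy above the minimum at the reactant end of the path in the gas phase of 59.7 kcal/mol at B3LYP-D3(BJ)/def2-SVP, 66.2 kcal/mol at M06-2X/def2-TZVP and 65.7 kcal/mol at ωB97M-V/def2-TZVP. For the two ends of the route the calculation gives a reaction energy of 46.2 kcal/mol in electronic energy between the minima at the two ends of the path at ωB97M-V/def2-TZVP//B3LYP-D3(BJ)/def2-SVP in the gas phase.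

That leaves the guesses, which we take one at a time. On the carbamate-type bond: the blind forecast of 1.80 Å for N1-C8 at the transition state came out 0.08 Å too long, which counts as a hit. On the ether-like bond: the forecast of 2.05 Å for C6-O7 came out 0.31 Å too short. On where the saddle point stands along the route: the blind forecast that the transition state would be late holds: the saddle point is late. On the height of the climb: the blind forecast of 40.0 kcal/mol for the barrier in electronic energy above the minimum at the reactant end of the path at ωB97M-V/def2-TZVP//B3LYP-D3(BJ)/def2-SVP in the gas phase came out 25.7 kcal/mol too low.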